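Start with the groups in `C[C@@H:8]1[CH:9]=[C:6](OC(F)(F)F)[CH2:4][N:3]=[N:1]1>>C/[CH:8]=[CH:9]\[C:6](OC(F)(F)F)=[CH2:4].[N:3]#[N:1]`. A methyl group sits on C8, and C8 is bonded to N1 on one side and to C9 on the other. C4 is a plain methylene carbon, bonded to N3 and to C6. The trifluoromethoxy group sits on C6, one atom away from C4, and C9 carries only a hydrogen. Neither nitrogen carries a group of its own. So the two carbons that hold the nitrogens are not alike: one bears a methyl group and the other bears none. The ring has six atoms, four carbons and two nitrogens. It holds two double bonds, C9-C6 and N3-N1.

Reading across the arrow, C8-N1 breaks and C4-N3 breaks, and the two nitrogens leave as `[N:3]#[N:1]`. What stays behind is the diene `[CH2:4]=[C:6](/[CH:9]=[CH:8]\C)OC(F)(F)F`: C8-C9 and C6-C4 rise to double bonds, C9-C6 drops to a single bond, and N3-N1 rises to a triple bond. The step drawn here, read from left to right, is a retro-Diels-Alder loss of dinitrogen from a 3,6-dihydropyridazine to a diene.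

Before any numbers, here is what a forecaster working from the structures alone expected. It reasoned that six electrons would shift round the ring in one event, so the path should run in a single stage with no intermediate. It reasoned that the loss of dinitrogen would be a huge driving force, so the transition state should come early. Both carbon-nitrogen bonds should then be only moderately stretched there. The nitrogen-nitrogen bond should still be some way from a triple bond at that point. The forecaster argued that the methyl group should help the bond at C8 to break, and that developing allylic character with C9 should help too. The trifluoromethoxy group near C4 was expected to do less for the bond there. C8-N1 should therefore run ahead, with C4-N3 lagging inside the same motion. For the barrier, the forecaster thought that weak carbon-nitrogen bonds and a cyclic transition state would keep the cost down.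

As a chemist I want three things from a result like this: how high the climb is, where the saddle point lies, and what the two breaking bonds do there. Now for the calculation, with its terms first. What follows is electronic energy at B3LYP-D3(BJ)/def2-SVP in the gas phase wherever nothing else is named, with each barrier counted from the minimum at the reactant end of the path. The charges are IAO charges and the bond orders are of Wiberg's kind, in the IAO basis.

How high is the climb from the ring to the saddle point? The calculation finds a barrier of 11.6 kcal/mol in electronic energy above the minimum at the reactant end of the path at B3LYP-D3(BJ)/def2-SVP in the gas phase. Right beside it stands a barrier of 15.0 kcal/mol in electronic energy above the minimum at the reactant end of the path at ωB97M-V/def2-TZVP//B3LYP-D3(BJ)/def2-SVP in the gas phase. The blind forecast of 26.0 kcal/mol for the barrier in electronic energy above the minimum at the reactant end of the path at B3LYP-D3(BJ)/def2-SVP in the gas phase came out 14.4 kcal/mol too high.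

Where along the path does that saddle point stand? The transition state lies at 32% of the stretch of the path in which the bonds change. The blind forecast that the transition state would be early does not hold: judged by how far the bond changes have come, the transition state is central. As for the shape of the path, the forecast that the path would run in one stage holds: the path has a single stage.

That leaves the two bonds that let the nitrogen go. What of C8-N1 and C4-N3 at the saddle point? C4-N3 and C8-N1 are about equally far along at the transition state. Bond by bond, C8-N1 is half changed at 39% of the stretch of the path in which the bonds change, and C4-N3 is half changed at 37% of that stretch. For the sequence of the two, the blind forecast that C8-N1 would change before C4-N3 along the path stays open: the calculation does not settle it.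

Now walk on past the transition state and look at the same two bonds, and at the energy that goes with them. At 52% of the stretch of the path in which the bonds change the electronic energy at B3LYP-D3(BJ)/def2-SVP in the gas phase is 5.5 kcal/mol above the minimum at the reactant end of the path, with C8-N1 at 2.02 Å (bond order 0.31), C4-N3 at 2.07 Å (0.29).

Then walk on to the last place to look, with the same two distances in mind. At 99% of that stretch the energy is -19.2 kcal/mol, with C8-N1 at 2.50 Å (bond order 0.05), C4-N3 at 2.49 Å (0.06). At 99% of that stretch the path is not yet at its end: the energy there lies 14.0 kcal/mol above the minimum at the product end of the path. For the whole step the calculation gives a reaction energy of -33.2 kcal/mol in electronic energy between the minima at the two ends of the path at B3LYP-D3(BJ)/def2-SVP in the gas phase.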